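The question is which way round `C[N-:8][N+:7]#[C:9]c1ccc(F)cc1` and `FC(F)(F)OC[C:4]#[CH:2]` join, and how high the barrier of each way is.

Start with the drawing. In the first molecule N8 carries a methyl group and the formal negative charge, N7 carries the formal positive charge, and N7 is triply bonded to C9, which carries a fluorophenyl group. In the second molecule C2 and C4 share the triple bond. C2 bears a hydrogen, and C4 bears a methylene arm that leads through an oxygen atom to a trifluoromethyl group. The two end atoms of the first molecule, N8 and C9, can each bond to one carbon of the triple bond, so a ring closes, and this can happen in two orientations.

One path is called substituted carbon at carbon: `C[N-:8][N+:7]#[C:9]c1ccc(F)cc1.FC(F)(F)OC[C:4]#[CH:2]>>C[n:8]1[n:7][c:9](-c2ccc(F)cc2)[c:4](COC(F)(F)F)[cH:2]1`. On it C9-C4 forms and N8-C2 forms. Its product, `C[n:8]1[cH:2][c:4](COC(F)(F)F)[c:9](-c2ccc(F)cc2)[n:7]1`, has the arm on C4 next to the fluorophenyl group on C9. The rival path is called substituted carbon at nitrogen: `C[N-:8][N+:7]#[C:9]c1ccc(F)cc1.FC(F)(F)OC[C:4]#[CH:2]>>C[n:8]1[n:7][c:9](-c2ccc(F)cc2)[cH:2][c:4]1COC(F)(F)F`. On it C9-C2 forms and N8-C4 forms. Its product, `C[n:8]1[n:7][c:9](-c2ccc(F)cc2)[cH:2][c:4]1COC(F)(F)F`, has the arm on C4 next to the methyl group on N8.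

From these structures the forecaster reasoned that C9 would be the more nucleophilic end of its molecule. It reasoned that C2 would be the more electrophilic end of the triple bond, and it expected the best orbital match to join C9 to C2. The forecaster thought that a bond from C9 to C4 would press the fluorophenyl group against the arm on C4. It judged that the methyl group on N8 would give that arm an easier approach. The forecaster expected that the substituted carbon at nitrogen path would have the lower barrier.

Barriers are counted from the separated molecules; unless something else is named they are given in electronic energy, in the gas phase, at ωB97M-V/def2-TZVP//B3LYP-D3(BJ)/def2-SVP. As for the barriers, the blind forecast that the substituted carbon at nitrogen path would have the lower barrier does not hold: the barrier in electronic energy above the separated molecules at ωB97M-V/def2-TZVP//B3LYP-D3(BJ)/def2-SVP in the gas phase on the substituted carbon at nitrogen path, 5.1 kcal/mol, and that on the substituted carbon at carbon path, 4.8 kcal/mol, are about the same.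

Next come the two saddle points, one path at a time, and the bonds to watch are the new ones. Bond orders are Wiberg bond orders in the IAO basis, at B3LYP-D3(BJ)/def2-SVP. The computed geometry has 2.42 Å for C9-C4 and 2.31 Å for N8-C2 at the transition state of the substituted carbon at carbon path. C9-C4 has covered 16% of the way to its product bond order, and N8-C2 has covered 16% of the way to its product bond order. At the transition state of the substituted carbon at carbon path, N8-C2 and C9-C4 are about equally far along.

Turning to the rival closure, the optimised structure has 2.31 Å for C9-C2 and 2.52 Å for N8-C4 at the transition state of the substituted carbon at nitrogen path. C9-C2 has covered 17% of the way to its product bond order, and N8-C4 has covered 13% of the way to its product bond order. For the position of the saddle point along each path, the transition state is early in both paths.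

Now the verdict on the fork. Set side by side, the barrier in electronic energy above the separated molecules at ωB97M-V/def2-TZVP//B3LYP-D3(BJ)/def2-SVP in the gas phase of the substituted carbon at carbon path and that of the substituted carbon at nitrogen path lie 0.3 kcal/mol apart, which counts as about the same. The substituted carbon at carbon path and the substituted carbon at nitrogen path lie too close to name a winner.

A second pair of barriers comes from the geometry optimisations themselves: the barrier in electronic energy above the separated molecules at B3LYP-D3(BJ)/def2-SVP in the gas phase on the substituted carbon at nitrogen path, 1.2 kcal/mol, and that on the substituted carbon at carbon path, 0.4 kcal/mol, are about the same. The two products remain to be compared, and there the reaction energy in electronic energy between the separate, relaxed molecules of the two sides at ωB97M-V/def2-TZVP//B3LYP-D3(BJ)/def2-SVP in the gas phase on the substituted carbon at nitrogen path, -117.5 kcal/mol, and that on the substituted carbon at carbon path, -117.8 kcal/mol, are about the same.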